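`C[C@H:8]1[CH:6]=[C:7](C2CCC2)[CH2:5][S:2]1(=O)=O`

A: One group differs between the two structures: the group on C7, cyclobutyl in `C[C@H]1C=C(C2CCC2)CS1(=O)=O` and trifluoroacetyl in `C[C@H]1C=C(C(=O)C(F)(F)F)CS1(=O)=O`.

B: Both are five-membered rings with a sulfur in the ring and its two oxygens outside it. What happens to that ring?

A: Take the labelled reaction of the cyclobutyl member, `C[C@H:8]1[CH:6]=[C:7](C2CCC2)[CH2:5][S:2]1(=O)=O>>C/[CH:8]=[CH:6]/[C:7](C1CCC1)=[CH2:5].O=[S:2]=O`. C8-S2 and C5-S2 break in the same step, and S2 leaves as sulfur dioxide. C8-C6 and C7-C5 rise to double bonds, while C6-C7 drops to a single bond.

B: Where does the varied group stand relative to all that?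

A: C7 holds neither of the breaking bonds. It is bonded to C5, an atom that loses a bond, and C6 stands between C7 and C8.

B: What does the swap do to the barrier? And what happens at each breaking bond?

A: Begin with the energy. Unless something else is named, an energy here is an electronic energy at ωB97M-V/def2-TZVP on geometries from B3LYP-D3(BJ)/def2-SVP in the gas phase, and a barrier is counted from the reactant at its lowest located minimum. In the calculation, going from the cyclobutyl member to the trifluoroacetyl member lowers the barrier in electronic energy above the reactant at its lowest located minimum at ωB97M-V/def2-TZVP//B3LYP-D3(BJ)/def2-SVP in the gas phase by 1.4 kcal/mol, from 34.5 kcal/mol to 33.1 kcal/mol.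

B: Now the two transition states. How long is the bond on the atom next to C7?

A: In the optimised structures, C5-S2 at the transition state of the cyclobutyl member, 2.13 Å, is shorter than that bond at the transition state of the trifluoroacetyl member, 2.20 Å.

B: And the other breaking bond, with its carbon? I also want charges, and how far each bond has come.

A: The bond orders are of Wiberg's kind, in the IAO basis and the charges are IAO charges, at B3LYP-D3(BJ)/def2-SVP. For that bond and its carbon, the two members are about the same in the C8-S2 distance and the charge on C8, all at the transition state.

B: What charge does C5 carry, then?

A: Set side by side, the charge on C5 at the transition state of the trifluoroacetyl member, -0.33 e, is more positive than that at the transition state of the cyclobutyl member, -0.37 e.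

B: Within each member, which of the two breaking bonds has come further?

A: At the transition state of the cyclobutyl member, C8-S2 is further along than C5-S2, and at the transition state of the trifluoroacetyl member, C5-S2 is less advanced than C8-S2. As for the place on the path, the transition state is central in both members.

B: Where does the step end, with the diene and sulfur dioxide apart?

A: For that end point, the reaction energy in electronic energy between the separate, relaxed molecules of the two sides at ωB97M-V/def2-TZVP//B3LYP-D3(BJ)/def2-SVP in the gas phase for the cyclobutyl member, 18.8 kcal/mol, and that for the trifluoroacetyl member, 18.8 kcal/mol, are about the same.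

B: And the barriers at the level of the geometries?

A: There the calculation has the barrier in electronic energy above the reactant at its lowest located minimum at B3LYP-D3(BJ)/def2-SVP in the gas phase for the cyclobutyl member, 19.7 kcal/mol, and that for the trifluoroacetyl member, 19.4 kcal/mol, are about the same.

B: And the C5-S2 distance at the transition state: how does it go with the barrier?

A: In this pair the lower barrier in electronic energy above the reactant at its lowest located minimum at ωB97M-V/def2-TZVP//B3LYP-D3(BJ)/def2-SVP in the gas phase goes with the longer C5-S2 distance at the transition state.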